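`O=[N+]([O-])c1ccc([N:3]=[N+:2]=[N-:8])cc1.CO[CH:4]=[CH2:5]`

Which number is "the barrier" of this step, when several different values get quoted for one and the same saddle point?

Let us begin with the two molecules. In the azide, N3 carries a benzene ring with a nitro group at the opposite ring position, N2 sits in the middle with a formal positive charge, and N8 is the terminal nitrogen with a formal negative charge. In the alkene, C4 carries a methoxy group, and C5 is a plain methylene end joined to C4 by the double bond. The reaction as drawn is `O=[N+]([O-])c1ccc([N:3]=[N+:2]=[N-:8])cc1.CO[CH:4]=[CH2:5]>>CO[C@H:4]1[N:8]=[N:2][N:3](c2ccc([N+](=O)[O-])cc2)[CH2:5]1`. Two bonds form, N3-C5 and N8-C4, and the product holds a five-membered ring made of N3, N2, N8, C4 and C5. C5-C4 drops to a single bond, and N3-N2 drops to a single bond.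

As drawn, from left to right, this step is a 1,3-dipolar cycloaddition of an azide to an alkene.

So how high is the saddle point above the two molecules? Does that number stay put when the kind of energy changes? And when the level of theory changes?

Energies are given in electronic energy at ωB97M-V/def2-TZVP//B3LYP-D3(BJ)/def2-SVP in the gas phase and a barrier is counted from the separated molecules, unless something else is named. For this step the calculation gives a 23.3 kcal/mol barrier at ωB97M-V/def2-TZVP//B3LYP-D3(BJ)/def2-SVP in the gas phase, in electronic energy, above the separated molecules.

Now take the kinds of energy one at a time. With the zero-point term included, the step stands at a 23.9 kcal/mol barrier at ωB97M-V/def2-TZVP//B3LYP-D3(BJ)/def2-SVP in the gas phase, in electronic energy with zero-point energy, above the separated molecules. The enthalpy of activation is the enthalpy of the saddle point minus that of the separated molecules: electronic energy plus zero-point and thermal energy and a pressure-volume term. On that scale we find a 23.6 kcal/mol barrier at ωB97M-V/def2-TZVP//B3LYP-D3(BJ)/def2-SVP in the gas phase, in enthalpy, above the separated molecules. The next kind is free energy, where the harmonic route arrives at a 35.6 kcal/mol barrier at ωB97M-V/def2-TZVP//B3LYP-D3(BJ)/def2-SVP in the gas phase, in free energy (harmonic, 1 atm), above the separated molecules. Treating the low modes separately produces a 36.8 kcal/mol barrier at ωB97M-V/def2-TZVP//B3LYP-D3(BJ)/def2-SVP in the gas phase, in free energy (low modes after Grimme, 1 atm), above the separated molecules. The last switch is the standard state, and the harmonic route now ends at a 33.7 kcal/mol barrier at ωB97M-V/def2-TZVP//B3LYP-D3(BJ)/def2-SVP in the gas phase, in free energy (harmonic, 1 M), above the separated molecules. The low-mode route ends at a 34.9 kcal/mol barrier at ωB97M-V/def2-TZVP//B3LYP-D3(BJ)/def2-SVP in the gas phase, in free energy (low modes after Grimme, 1 M), above the separated molecules.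

Next, keep the structures fixed and change only the level used for the energy. On the geometries optimised at B3LYP-D3(BJ)/def2-SVP, the saddle point's and those of the minima on both sides, the barrier in electronic energy above the separated molecules in the gas phase comes to 16.3 kcal/mol at B3LYP-D3(BJ)/def2-SVP, 22.5 kcal/mol at M06-2X/6-311+G(d,p), 25.7 kcal/mol at M06-2X/def2-TZVP, 19.0 kcal/mol at PBE0-D3(BJ)/def2-TZVP and 23.3 kcal/mol at ωB97M-V/def2-TZVP.

Each of these can be set against the level of the geometry. With B3LYP-D3(BJ)/def2-SVP as the reference, M06-2X/6-311+G(d,p)//B3LYP-D3(BJ)/def2-SVP gives a barrier, counted from the separated molecules, that is 6.2 kcal/mol higher, in electronic energy in the gas phase. For the next one, with B3LYP-D3(BJ)/def2-SVP as the reference, M06-2X/def2-TZVP//B3LYP-D3(BJ)/def2-SVP gives a barrier, counted from the separated molecules, that is 9.4 kcal/mol higher, in electronic energy in the gas phase. In the same way, with B3LYP-D3(BJ)/def2-SVP as the reference, PBE0-D3(BJ)/def2-TZVP//B3LYP-D3(BJ)/def2-SVP gives a barrier, counted from the separated molecules, that is 2.7 kcal/mol higher, in electronic energy in the gas phase.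

Where does the step lead? The step has a reaction energy of -22.3 kcal/mol at B3LYP-D3(BJ)/def2-SVP in the gas phase, in electronic energy, between the minima at the two ends of the path. The same step has a reaction energy of -27.2 kcal/mol at ωB97M-V/def2-TZVP//B3LYP-D3(BJ)/def2-SVP in the gas phase, in electronic energy, between the minima at the two ends of the path.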